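`[Pd+:3](<-[OH:1][B-:4]([c:6]1ccc(cc1)F)(O)O)([c:2]1cc2c([nH]c(=O)c(=O)[nH]2)c(c1CC)N(CCO)S(=O)(=O)C)<-[P:5](C)(C(C)(C)C)C(C)(C)C`

I start at the metal. Pd3 holds the aryl carbon C2, the phosphorus P5 and the oxygen O1, and O1 also sits on the boron B4. Here is the step: `[Pd+:3](<-[OH:1][B-:4]([c:6]1ccc(cc1)F)(O)O)([c:2]1cc2c([nH]c(=O)c(=O)[nH]2)c(c1CC)N(CCO)S(=O)(=O)C)<-[P:5](C)(C(C)(C)C)C(C)(C)C>>[Pd:3]([c:6]1ccc(cc1)F)(<-[P:5](C(C)(C)C)(C)C(C)(C)C)([c:2]1cc2[nH]c(=O)c([nH]c2c(N(CCO)S(=O)(C)=O)c1CC)=O)<-[OH:1][B:4](O)O` both energies and geometries were produced by OrbMol v2, a neural network potential. I read the groups in turn. P5 belongs to di-tert-butylmethylphosphine. C2 lies on a benzene ring. That ring is fused to a second ring with nitrogen-hydrogen groups and carbonyl groups. The benzene ring also carries an ethyl group. Beside the ethyl group is a nitrogen with a hydroxyethyl group and a methanesulfonyl group. B4 holds O1, hydroxy groups and C6. C6 belongs to a fluorophenyl ring, with the fluorine opposite C6. That ring is the group on the move. The drawing shows a transmetalation from a bound boronate. At the end, boric acid stays on Pd3 through O1.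

The drawing leaves me with questions. Where does C6 sit before the step begins? How far do its contacts travel? Does B4 keep its hold on O1? Does Pd3 keep its hold on C2 and P5? Which atoms face each other on the metal at the saddle point? What does the step cost?

I take C6 first. At the start C6 is bound to B4 and already reaches the fourth site on Pd3. The bond Pd3-C6 is completed, and C6-B4 is lost. Pd3-C6 moves from 2.35 Å at the start to 2.16 Å at the transition state and to 2.04 Å at the end. C6-B4 is 1.65 Å at the start and 2.04 Å in the transition structure. Now I follow the atoms that stay in place. B4-O1 goes from 1.55 Å through 1.47 Å at the saddle to 1.40 Å. At the start Pd3-C2 is 1.99 Å, at the transition state 2.00 Å, at the end 1.99 Å. Pd3-P5 is 2.32 Å at the saddle, against 2.27 Å at the start and 2.39 Å at the end. Next I map the metal. At the saddle point the four atoms on Pd3 pair off, C6 across from P5 and O1 across from C2. At the transition state the angle C2-Pd3-O1 comes to 167°; it is 172° at the start and 169° at the end. The angle C2-Pd3-C6 passes from 103° at the start to 86° in the transition state and to 82° at the end. The potential imitates ωB97M-V with def2-TZVPD.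

I turn to the energies. Gas-phase electronic energy is meant, measured from the starting form. The step needs a barrier of 12.8 kcal/mol. The path began from a single initial conformer. The second minimum sits 1.4 kcal/mol above the first. I also note a return barrier of 11.4 kcal/mol. No further arrangement of the groups round palladium was computed.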